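`N#C[C@H:4]([CH2:5]C(F)(F)F)[O:8][CH:7]=[O:9]>>N#C/[CH:4]=[CH:5]/C(F)(F)F.[O:8]=[CH:7][OH:9]`

`CO[CH2:5][C@@H:4](C#N)[O:8][CH:7]=[O:9]>>CO/[CH:5]=[CH:4]/C#N.[O:8]=[CH:7][OH:9]`

As drawn, from left to right, either reaction is an ester pyrolysis (syn elimination of an acid from a carboxylic or carbonic ester).

The single change between the two structures is the group on C5: a trifluoromethyl group in the trifluoromethyl member, a methoxy group in the methoxy member. Each reactant is a formate ester. C4 carries a hydrogen, a cyano group, the ester oxygen O8 and the carbon C5; O8 is joined to the formyl carbon C7, whose carbonyl oxygen is O9. C5 is a saturated carbon bearing H5, a second hydrogen and the varied group. In both reactions the H5-O9 bond forms, while the H5-C5 and C4-O8 bonds break. C5-C4 rises to a double bond, O8-C7 rises to a double bond, and C7-O9 drops to a single bond. At the transition state the reacting atoms form a ring of six atoms. The varied group stands directly on C5, an atom that loses its bond to H5, and next to C4, an atom that loses its bond to O8. The products are formic acid, with the former H5 now on O9, and an alkene with the cyano group on C4 and the varied group on C5, on opposite sides of the double bond.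

One set of geometries, from the gas phase, serves both media; a barrier means, for both members, the height above the reactant at its lowest located minimum; at 1.0 kcal/mol or less a gap counts as too close to call; every barrier below is an electronic energy at B3LYP-D3(BJ)/def2-SVP.

For the trifluoromethyl member the barrier in the gas phase is 45.6 kcal/mol, for the methoxy member it is 49.3 kcal/mol: the two lie 3.7 kcal/mol apart, and the trifluoromethyl member has the lower barrier.

The trifluoromethyl member comes to a barrier of 46.8 kcal/mol in a conductor-like polarizable continuum model of acetonitrile, the methoxy member to one of 49.5 kcal/mol: the trifluoromethyl member has the lower barrier, by 2.7 kcal/mol.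

The change from the gas phase to the conductor-like model of acetonitrile moves the trifluoromethyl member's barrier by +1.2 kcal/mol and the methoxy member's by +0.2 kcal/mol; with its sign, as the methoxy member's barrier less the trifluoromethyl member's, the gap reads +3.7 kcal/mol and then +2.7 kcal/mol: a move of 1.0 kcal/mol.

Among 204 counted pairs that 220 reactions of the class form, the sizes of the moves have these medians: 0.6 kcal/mol for a barrier, 0.6 kcal/mol for a gap; for eight of ten gaps the move is 1.4 kcal/mol or less; of the 146 pairs whose gap is called in the gas phase, the order in the conductor-like model of acetonitrile is the same in 140, the reverse in none and too close to call in 6; the class's count takes in this pair too.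

Where a further pair of the class comes in, carry the gap over from the gas phase to the conductor-like model of acetonitrile unchanged and allow 1.4 kcal/mol, which covers eight cases of ten; a barrier by itself moves by 0.6 kcal/mol in the median, no further than a gap (0.6 kcal/mol); these numbers are on the change of medium alone, not on how true the continuum model is.

Here the gap moves by 1.0 kcal/mol, which is within the allowance of 1.4 kcal/mol; the trifluoromethyl member has the lower barrier in the gas phase and in the conductor-like model of acetonitrile alike: the order holds.

How often such an estimate holds was counted on some computed cases of the class; for further cases it may hold less often.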